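Amino groups sit on two of the three reacting carbons, and methyl groups on all three, in `C[C:1](N)=[C:9](C)C.C[C:3](N)=[O:6]>>C[C:3]1(N)[O:6][C:9](C)(C)[C:1]1(C)N`. Sorted by what happens to the bonds, this step stands with steps that start from two molecules, from a public data set, recomputed alike, in which likewise a carbon-carbon bond forms, a carbon-oxygen bond forms, a carbon-carbon double bond becomes a single bond and a carbon-oxygen double bond becomes a single bond. For the class it counts which bonds change and which of them share an atom, nothing else in the molecules; no member has more than 10 non-hydrogen atoms.

The molecule `C[C:9](C)=[C:1](C)N` is an enamine, a tetrasubstituted alkene with no hydrogen on either alkene carbon. Its double bond C1-C9 joins two unlike ends: C1 bears one methyl group and the amino group, and C9 bears two methyl groups. The nitrogen is attached directly to C1 and stands two bonds away from C9. Its partner `C[C:3](N)=[O:6]` is acetamide. The carbonyl carbon C3 bears one methyl group and the amino group, and the double bond C3-O6 ends at an oxygen with no other substituent. Neither molecule carries a formal charge, and neither contains a ring as drawn.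

Four bonds take part in the step. C3-C1 forms between the carbonyl carbon and the alkene carbon that bears nitrogen. O6-C9 forms between the carbonyl oxygen and the alkene carbon with two methyl groups. C1-C9 drops to a single bond, and C3-O6 drops to a single bond. The product `C[C:9]1(C)[O:6][C:3](C)(N)[C:1]1(C)N` is an oxetane, with a new four-membered ring of one oxygen and three carbons. O6 is now an ether oxygen between C3 and C9. Each of the three ring carbons now bears four non-hydrogen substituents, and C3 carries both the ring oxygen and an amino group.

On geometries from B3LYP-D3(BJ)/def2-SVP throughout: electronic energies in the gas phase, with barriers from the separated molecules. At M06-2X/def2-TZVP this step's barrier is 62.5 kcal/mol, at ωB97M-V/def2-TZVP 60.4 kcal/mol: a move by -2.1 kcal/mol. Of its class 193 steps are computed alike: for them that move has a median of -1.5 kcal/mol, and eight of ten lie between -2.3 kcal/mol and -0.9 kcal/mol: this step lies inside that span. The barrier at ωB97M-V/def2-TZVP of a next step computed alike is estimated by its barrier at M06-2X/def2-TZVP with the class's median added, give or take 0.8 kcal/mol: in the class itself that held for eight of ten or more of the steps. If nothing is added, this step's barrier at M06-2X/def2-TZVP is 2.1 kcal/mol off the one at ωB97M-V/def2-TZVP; the sum with the median, 61.0 kcal/mol, is 0.6 kcal/mol off, within the allowance. This step is itself among the 193 steps counted.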